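`C/[N+:5]([CH2-:4])=[CH:3]\C#N.CN(C)C(=O)[CH:2]=[CH2:8]`

What happens to this cycloaddition when the methyl group on C2 of the alkene is replaced by a dimethylcarbamoyl group?

That swap is the single change between the two reactions. Both start from the same dipole, `C/[N+:5]([CH2-:4])=[CH:3]\C#N`. The alkene of the dimethylcarbamoyl member is `CN(C)C(=O)[CH:2]=[CH2:8]`, and that of the methyl member is `C[CH:2]=[CH2:8]`. Now read the labels on the reaction of the dimethylcarbamoyl member: `C/[N+:5]([CH2-:4])=[CH:3]\C#N.CN(C)C(=O)[CH:2]=[CH2:8]>>CN(C)C(=O)[C@H:2]1[CH2:4][N:5](C)[C@H:3](C#N)[CH2:8]1`. C3 of the dipole bonds to C8 of the alkene, and C4 of the dipole bonds to C2: the two bonds that form are C3-C8 and C4-C2. The product is a five-membered ring holding one nitrogen and four carbons. The cyano group stays on C3, and N5 keeps its methyl group.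

Next, place the change. C2 gains a bond in this step, and the varied group is attached directly to it. The varied group sits on a reacting atom itself.

That leaves three questions open. What does the swap do to the barrier? How do the two new bonds compare between the members at the transition state? And where does each reaction end?

Take the barrier to begin with. A word on conventions: the setting, unless another is named: electronic energy, ωB97M-V/def2-TZVP//B3LYP-D3(BJ)/def2-SVP, the gas phase; a barrier is measured from the separated molecules. In the calculation, going from the methyl member to the dimethylcarbamoyl member lowers the barrier in electronic energy above the separated molecules at ωB97M-V/def2-TZVP//B3LYP-D3(BJ)/def2-SVP in the gas phase by 8.6 kcal/mol, from 3.2 kcal/mol to -5.4 kcal/mol.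

Now for the transition states, one bond at a time. A second convention belongs here: by bond order is meant the Wiberg bond order in the IAO basis, at B3LYP-D3(BJ)/def2-SVP. The varied group stands on C2. The bond to ask about now is C4-C2. How long is it in each member, and how much of its change has it made? On length, C4-C2 at the transition state of the methyl member, 2.34 Å, is shorter than that bond at the transition state of the dimethylcarbamoyl member, 2.57 Å. On progress, the share of its change in bond order that C4-C2 has made at the transition state of the dimethylcarbamoyl member, 18%, is smaller than that at the transition state of the methyl member, 28%.

Then comes C3-C8, whose alkene carbon C8 is a methylene end. The same two questions apply. For this bond, C3-C8 at the transition state of the dimethylcarbamoyl member, 2.30 Å, is shorter than that bond at the transition state of the methyl member, 2.46 Å, and the share of its change in bond order that C3-C8 has made at the transition state of the methyl member, 24%, and that at the transition state of the dimethylcarbamoyl member, 26%, are about the same.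

Now read each transition state on its own, setting its two new bonds side by side. C3-C8 at the transition state of the methyl member, 2.46 Å, is longer than C4-C2, 2.34 Å, and C4-C2 and C3-C8 are about equally far along at the transition state of the methyl member. C3-C8 at the transition state of the dimethylcarbamoyl member, 2.30 Å, is shorter than C4-C2, 2.57 Å. On the position along the path, the transition state is early in both members.

On where the step ends, the calculation finds that the reaction energy in electronic energy between the separate, relaxed molecules of the two sides at ωB97M-V/def2-TZVP//B3LYP-D3(BJ)/def2-SVP in the gas phase for the methyl member, -64.1 kcal/mol, is higher than that for the dimethylcarbamoyl member, -66.6 kcal/mol.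

A second pair of barriers comes from the method used for the geometries: the barrier in electronic energy above the separated molecules at B3LYP-D3(BJ)/def2-SVP in the gas phase for the dimethylcarbamoyl member, -8.1 kcal/mol, is lower than that for the methyl member, 0.3 kcal/mol.

Does the C4-C2 distance at the transition state go along with the barrier in this pair?

In this pair the lower barrier in electronic energy above the separated molecules at ωB97M-V/def2-TZVP//B3LYP-D3(BJ)/def2-SVP in the gas phase goes with the longer C4-C2 distance at the transition state.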